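`[CH2:9]=[O+:8][O-:4].Fc1cccc([CH:1]=[CH2:5])c1>>Fc1cccc([CH:1]2[CH2:9][O:8][O:4][CH2:5]2)c1`

`[CH2:9]=[O+:8][O-:4].CC(C)(C)[CH:1]=[CH2:5]>>CC(C)(C)[CH:1]1[CH2:9][O:8][O:4][CH2:5]1`

One class holds both reactions shown: taken from left to right as drawn, either one is a 1,3-dipolar cycloaddition of a carbonyl oxide to an alkene.

One group changes between the two structures: C1 carries a 3-fluorophenyl group in the 3-fluorophenyl member and a tert-butyl group in the tert-butyl member. Left-hand side, both members: two separate molecules. One is the same carbonyl oxide in each, `[CH2:9]=[O+:8][O-:4]`, with C9 double-bonded to O8, a formal plus on O8 and a formal minus on O4. The other is the alkene, with C1 double-bonded to C5: `Fc1cccc([CH:1]=[CH2:5])c1` for the 3-fluorophenyl member, `CC(C)(C)[CH:1]=[CH2:5]` for the tert-butyl member. Right-hand side: one molecule each, with a five-membered ring, `Fc1cccc([CH:1]2[CH2:9][O:8][O:4][CH2:5]2)c1` for the 3-fluorophenyl member and `CC(C)(C)[CH:1]1[CH2:9][O:8][O:4][CH2:5]1` for the tert-butyl member. Ring path: C1, C9, O8, O4, C5, back to C1. Two bonds form, alike in both members: C9-C1 and O4-C5. C9-O8 drops to a single bond, C1-C5 drops to a single bond, and both formal charges are gone. Nothing between the labelled atoms breaks outright. Note for later: the changed group sits directly on C1 on both sides, an atom whose bonds change: an alkene carbon on the left, a ring carbon bonded to C9 and C5 on the right.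

For both members the reaction energy is taken between the separate, relaxed molecules of the two sides, right-hand side less left-hand side; lower means more negative or less positive, and a lower member is named only where the two differ by more than 1.0 kcal/mol; gas phase and electronic energy are common to the four reaction energies; the structures of reactants and products were optimised once, at B3LYP-D3(BJ)/def2-SVP, and both levels use them. The 3-fluorophenyl member has a reaction energy of -64.6 kcal/mol at B3LYP-D3(BJ)/def2-SVP, the tert-butyl member one of -66.7 kcal/mol; the difference comes to 2.1 kcal/mol, and the lower value belongs to the tert-butyl member. At ωB97M-V/def2-TZVP the reaction energy of the 3-fluorophenyl member is -68.9 kcal/mol and that of the tert-butyl member -70.0 kcal/mol: the tert-butyl member is lower in reaction energy by 1.1 kcal/mol. The difference, the tert-butyl member's reaction energy less the 3-fluorophenyl member's, is itself a reaction energy: that of a formal exchange, the tert-butyl member's reaction run forwards and the 3-fluorophenyl member's run backwards. The shifts from B3LYP-D3(BJ)/def2-SVP to ωB97M-V/def2-TZVP are -4.3 kcal/mol (the 3-fluorophenyl member) and -3.3 kcal/mol (the tert-butyl member): the difference goes from -2.1 kcal/mol to -1.1 kcal/mol, a change of 1.0 kcal/mol. The count for this class covers 196 pairs built from 175 reactions: 0.9 kcal/mol is the median size of a difference's change, 4.2 kcal/mol that of a reaction energy's shift; in eight pairs out of ten the change is 1.5 kcal/mol or less; of 136 pairs with a lower member at B3LYP-D3(BJ)/def2-SVP, that member is still the lower at ωB97M-V/def2-TZVP in 116, the other one in none, and the call is too close in 20; this pair was itself counted. If a further pair from the class is to be judged, take the difference as it stands at B3LYP-D3(BJ)/def2-SVP and use that value at ωB97M-V/def2-TZVP: eight pairs out of ten stay within 1.5 kcal/mol; of the 136 ranked pairs the ranking survives in 116; the 0.9 kcal/mol of a difference compares with 4.2 kcal/mol for a reaction energy on its own: at least double; whether either level is right in itself, these counts do not say. The rule, applied to this pair, misses by 1.0 kcal/mol, within the 1.5 kcal/mol allowed; the tert-butyl member stays the lower member, at B3LYP-D3(BJ)/def2-SVP and at ωB97M-V/def2-TZVP.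

How often such an estimate holds was counted on some computed cases of the class; for further cases it may hold less often.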